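Which bonds have to be made and broken in the step `N#C[C@@H:1]1[C:6](=O)[CH:5]=[C:9]1c1ccccc1>>N#C/[CH:1]=[C:9](/c1ccccc1)[CH:5]=[C:6]=O`, and what does its barrier come to? The step drawn here, read from left to right, is an electrocyclic ring opening of a cyclobutenone to a vinylketene.

The bond to be broken is C6-C1, a single bond of the ring, and no bond forms between atoms that are unconnected in the reactant. Three further bonds change their order: C6-C5 rises to a double bond, C9-C1 rises to a double bond, and C5-C9 drops to a single bond. The reactant is a four-membered carbocycle whose ring atoms run C1, C6, C5, C9 and back to C1. C6 is the carbonyl carbon and carries the oxygen outside the ring. C5 bears one hydrogen and is joined to C9 by the double bond of the ring. C9 carries the phenyl group. C1 is the saturated carbon of the ring: it bears the cyano group and one hydrogen, it is bonded to both C6 and C9, and it is a stereocentre with its configuration drawn. In the product the four-membered ring is gone, and C1, C9, C5 and C6 form an open chain. New in it is the ketene unit, in which C6 holds double bonds to C5 and to its oxygen, and the alkene C9-C1, with the cyano group on C1 and the phenyl group on C9 drawn trans to each other. C1 keeps its hydrogen and is no longer a stereocentre. The carbon-oxygen bond is drawn double on both sides of the step, and the phenyl ring and the cyano group are drawn unchanged.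

The geometries come from B3LYP-D3(BJ)/def2-SVP; the barriers, electronic energies in the gas phase, count from the minimum at the reactant end of the path. From M06-2X/def2-TZVP to ωB97M-V/def2-TZVP this step's barrier goes from 23.4 kcal/mol to 24.0 kcal/mol: by +0.6 kcal/mol. Of its class 91 steps are computed alike: for them that move has a median of +0.9 kcal/mol, and eight of ten lie between +0.6 kcal/mol and +1.5 kcal/mol: this step lies at the lower edge of that span. What to allow for on a next step of this class computed alike: 0.6 kcal/mol around the barrier at M06-2X/def2-TZVP with the class's median added, as in eight of ten or more of these steps. Tried on this step: 24.3 kcal/mol expected, 24.0 kcal/mol found at ωB97M-V/def2-TZVP: off by 0.3 kcal/mol, inside the allowance.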